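The forecaster could see the two structures and was told which bonds change; it could see no number of any kind. Partner A is `C=[CH:7]N=C`, which bears C7 and H7, and partner B is `C=[C:1](C)[CH:4]=O`, which bears C1 and C4. In partner A, C7 carries H7 as well as the nitrogen. In partner B, C1 carries the formyl carbon C4. Two bonds form, C1-H7 and C4-C7, and two break, C7-H7 and C1-C4, so the hydrogen and the formyl group swap places between C1 and C7. The reacting atoms C1, C4, C7 and H7 make a ring of four atoms at the transition state.

What could be judged from that alone? The forecaster reasoned that this exchange between two trigonal carbons would be electronically very unfavourable. It argued that the formyl carbon and the hydrogen would each have to bridge C1 and C7 at once. The forecaster pictured a tight array with poor orbital overlap. It judged that the aldehyde carbonyl and the imine nitrogen could soften this cost only slightly. The forecaster inferred a single figure for the barrier above the complex. The forecaster assumed that the two exchanging carbons would behave as similar vinyl centres. It concluded that the transition state would be central and that C1-C4 and C4-C7 would be close in length, with the breaking bond slightly the longer.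

What has to be known first? The geometry around the migrating carbon comes before any energy. The path opens with C1-C4 measuring 1.50 Å at the reactant end of the path, and the saddle point has C1-C4 measuring 1.81 Å at the transition state. The forecast of 2.15 Å for C1-C4 came out 0.34 Å too long. The new bond ends as C4-C7 measuring 1.50 Å at the product end of the path, and the optimised structure has C4-C7 measuring 1.87 Å at the transition state. For that distance, the forecast of 2.10 Å for C4-C7 came out 0.23 Å too long. The guess that the breaking bond would be slightly the longer did not hold: at the transition state C1-C4 is slightly shorter than C4-C7.

The hydrogen needs its own check, on both of its bonds. The path opens with C7-H7 measuring 1.10 Å at the reactant end of the path and closes with C1-H7 measuring 1.10 Å at the product end of the path. Between these ends, the saddle point has C7-H7 measuring 1.47 Å at the transition state and C1-H7 measuring 1.38 Å.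

Can lengths alone say how much of each bond has changed? A second measure is needed, and bond orders are Wiberg bond orders in the IAO basis and charges are IAO charges, at B3LYP-D3(BJ)/def2-SVP. At H7 the saddle point has a bond order of 0.25 for C7-H7 at the transition state and a bond order of 0.32 for C1-H7. C7-H7 has covered 72% of the way to its product bond order, and C1-H7 has covered 34% of the way to its product bond order. Around C4, C4-C7 has covered 50% of the way to its product bond order, and C1-C4 has covered 47% of the way to its product bond order. On average the four forming and breaking bonds stand at 51% of their change in bond order, with a synchronicity of 0.86 at the transition state. Where, then, does the saddle point stand on the path? The blind forecast that the transition state would be central holds: the saddle point is central. The path runs in one stage.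

Which motion carries the system across? The optimised structure has a single imaginary frequency of 1420i cm-1. Of the stretching of the four forming and breaking bonds in the imaginary mode, C1-H7 makes up 49%, and of the stretching of the four forming and breaking bonds in the imaginary mode, C7-H7 makes up 48%.

Does charge pass between the two molecules? Partner A has given up 0.17 e of charge at the transition state, and partner B has taken up 0.17 e of charge at the transition state. On the migrating hydrogen the path has 0.16 e on H7 at the reactant end of the path and then 0.28 e on H7 at the transition state. The frontier orbitals give a further reading: the gap from the HOMO of partner B to the LUMO of partner A at B3LYP-D3(BJ)/def2-SVP, 6.0 eV, is larger than the gap from the HOMO of partner A to the LUMO of partner B at B3LYP-D3(BJ)/def2-SVP, 4.7 eV.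

Now to the cost of the step: the level is M06-2X/def2-TZVP//B3LYP-D3(BJ)/def2-SVP in the gas phase and the energies are given in electronic energy, unless something else is named; a barrier is counted from the complex of the two partners. How do the two ends compare? Between them stands a reaction energy of 2.0 kcal/mol in electronic energy between the minima at the two ends of the path at M06-2X/def2-TZVP//B3LYP-D3(BJ)/def2-SVP in the gas phase. How much energy goes into deforming each molecule? The electronic distortion energy of partner A at B3LYP-D3(BJ)/def2-SVP in the gas phase, 40.5 kcal/mol, is larger than that of partner B, 38.3 kcal/mol. The contact of the deformed partners brings an electronic interaction energy of -1.5 kcal/mol between the two distorted partners at the transition state at B3LYP-D3(BJ)/def2-SVP in the gas phase. The 40.5 kcal/mol of electronic energy to distort partner A, the 38.3 kcal/mol of electronic energy to distort partner B and the electronic interaction energy of -1.5 kcal/mol between them add up to the barrier of 77.3 kcal/mol in electronic energy above the separated molecules at B3LYP-D3(BJ)/def2-SVP in the gas phase. One question remains: how high is the climb from the complex? The calculation gives an 80.7 kcal/mol barrier in electronic energy above the complex of the two partners at M06-2X/def2-TZVP//B3LYP-D3(BJ)/def2-SVP in the gas phase. The blind forecast of 55.0 kcal/mol for the barrier in electronic energy above the complex of the two partners at M06-2X/def2-TZVP//B3LYP-D3(BJ)/def2-SVP in the gas phase came out 25.7 kcal/mol too low.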